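In `O=[N+]([O-])c1ccc([N:6]=[N+:2]=[N-:4])cc1.c1coc([C:1]#[CH:7])n1>>O=[N+]([O-])c1ccc(-[n:6]2[n:2][n:4][cH:7][c:1]2-c2ncco2)cc1`, the terminal azide nitrogen N4 is the far end of a chain whose other end, N6, bears a benzene ring with a nitro group in the position opposite. On the alkyne, C1 bears an oxazole ring and C7 bears a hydrogen. Two bonds form, N6-C1 and N4-C7. The product holds a new five-membered ring of three nitrogens and two carbons, with the aryl ring and the oxazole ring on neighbouring ring atoms. The step drawn here, read from left to right, is a 1,3-dipolar cycloaddition of an azide to an alkyne.

The forecaster reasoned that the nitro group would pull electron density out of the azide. It thought that the azide's lowest unoccupied orbital would then interact with the occupied pi system of the alkyne. The forecaster judged that the oxazole ring would activate the alkyne somewhat. It argued that orbital preferences would be weak here. The forecaster reasoned that bringing the aryl ring next to the oxazole ring would add a cost at the transition state. A barrier in the usual range of uncatalysed thermal additions of azides to alkynes was expected. The forecaster reasoned that two pi bonds would give way to two sigma bonds and a new ring. It thought that conjugation of that ring with the oxazole ring would add stabilisation. A strongly negative reaction energy should result.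

Energies are given in electronic energy at ωB97M-V/def2-TZVP//B3LYP-D3(BJ)/def2-SVP in the gas phase and a barrier is counted from the separated molecules, unless something else is named. The saddle point comes out with a barrier of 18.4 kcal/mol in electronic energy above the separated molecules at ωB97M-V/def2-TZVP//B3LYP-D3(BJ)/def2-SVP in the gas phase. The blind forecast of 27.0 kcal/mol for the barrier in electronic energy above the separated molecules at ωB97M-V/def2-TZVP//B3LYP-D3(BJ)/def2-SVP in the gas phase was 8.6 kcal/mol too high.

The count can also begin elsewhere. Starting from the complex, the climb amounts to a barrier of 25.4 kcal/mol in electronic energy above the complex of the two partners at ωB97M-V/def2-TZVP//B3LYP-D3(BJ)/def2-SVP in the gas phase. Counted from the complex of the two partners the barrier in electronic energy at B3LYP-D3(BJ)/def2-SVP in the gas phase is 9.3 kcal/mol higher than counted from the separated molecules. The depth of the complex is no sharp number here: in a double-zeta basis close partners borrow each other's basis functions, and that lowers both the complex and the transition state by a few kcal/mol against the separated molecules.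

Now the level of theory. On the geometries optimised at B3LYP-D3(BJ)/def2-SVP, the saddle point's and those of the minima on both sides, the barrier in electronic energy above the separated molecules in the gas phase comes to 12.1 kcal/mol at B3LYP-D3(BJ)/def2-SVP, 16.8 kcal/mol at M06-2X/6-31G(d), 16.6 kcal/mol at ωB97X-D/def2-SVP, 20.1 kcal/mol at ωB97X-D/def2-TZVP and 18.4 kcal/mol at ωB97M-V/def2-TZVP. Each of these can be set against the level of the geometries. In electronic energy in the gas phase, the change from B3LYP-D3(BJ)/def2-SVP to M06-2X/6-31G(d)//B3LYP-D3(BJ)/def2-SVP raises the barrier, counted from the separated molecules, by 4.7 kcal/mol, and in electronic energy in the gas phase, the change from B3LYP-D3(BJ)/def2-SVP to ωB97X-D/def2-SVP//B3LYP-D3(BJ)/def2-SVP raises the barrier, counted from the separated molecules, by 4.5 kcal/mol. With the third comparison, in electronic energy in the gas phase, the change from B3LYP-D3(BJ)/def2-SVP to ωB97X-D/def2-TZVP//B3LYP-D3(BJ)/def2-SVP raises the barrier, counted from the separated molecules, by 8.0 kcal/mol.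

The continuum media come last. At B3LYP-D3(BJ)/def2-SVP, in electronic energy, a conductor-like polarizable continuum model of acetonitrile in place of the gas phase raises the barrier, counted from the separated molecules, by 2.1 kcal/mol, and at B3LYP-D3(BJ)/def2-SVP, in electronic energy, the SMD (solvation model based on density) continuum model of acetonitrile in place of the gas phase moves the barrier, counted from the separated molecules, by 0.9 kcal/mol: the two values count as about the same. The second medium goes the same way through both models: at B3LYP-D3(BJ)/def2-SVP, in electronic energy, a conductor-like polarizable continuum model of toluene in place of the gas phase raises the barrier, counted from the separated molecules, by 1.2 kcal/mol, and at B3LYP-D3(BJ)/def2-SVP, in electronic energy, the SMD (solvation model based on density) continuum model of toluene in place of the gas phase moves the barrier, counted from the separated molecules, by 0.1 kcal/mol: the two values count as about the same.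

The step leads on to the product. The path ends with a reaction energy of -64.6 kcal/mol in electronic energy between the minima at the two ends of the path at ωB97M-V/def2-TZVP//B3LYP-D3(BJ)/def2-SVP in the gas phase. The geometry's own level has a reaction energy of -61.8 kcal/mol in electronic energy between the minima at the two ends of the path at B3LYP-D3(BJ)/def2-SVP in the gas phase. The step shows a reaction energy of -71.6 kcal/mol in electronic energy between the separate, relaxed molecules of the two sides at ωB97M-V/def2-TZVP//B3LYP-D3(BJ)/def2-SVP in the gas phase. The blind forecast of -60.0 kcal/mol for the reaction energy in electronic energy between the separate, relaxed molecules of the two sides at ωB97M-V/def2-TZVP//B3LYP-D3(BJ)/def2-SVP in the gas phase was 11.6 kcal/mol too high.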